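Start with what sits at the reacting atoms. In `C[N-:7][N+:1]#[C:2]C(F)(F)F` a chain of three atoms runs from N7 through N1 to C2. N7 bears a methyl group and a formal negative charge, N1 bears a formal positive charge, and C2 bears a trifluoromethyl group. In `COC[CH:8]=[CH2:6]` the double bond joins C8 and C6. C8 carries a methoxymethyl group and one hydrogen, while C6 is a bare methylene end.

Which ends can meet? Each end of the chain can bind to either alkene carbon, and that gives two paths, named for where the substituted carbon C8 ends up. On the path called substituted carbon at carbon, C2-C8 forms and N7-C6 forms: `C[N-:7][N+:1]#[C:2]C(F)(F)F.COC[CH:8]=[CH2:6]>>COC[C@@H:8]1[C:2](C(F)(F)F)=[N:1][N:7](C)[CH2:6]1`. On the path called substituted carbon at nitrogen, C2-C6 forms and N7-C8 forms: `C[N-:7][N+:1]#[C:2]C(F)(F)F.COC[CH:8]=[CH2:6]>>COC[C@H:8]1[N:7](C)[N:1]=[C:2](C(F)(F)F)[CH2:6]1`. The products are `COC[C@H:8]1[CH2:6][N:7](C)[N:1]=[C:2]1C(F)(F)F` and `COC[C@@H:8]1[CH2:6][C:2](C(F)(F)F)=[N:1][N:7]1C`, two rings of five atoms that differ in where the methoxymethyl group stands. In both, C8-C6 drops to a single bond and N1-C2 drops from a triple to a double bond. N1 itself forms no new bond on either path. At the transition state of each path the reacting atoms form a ring of five atoms.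

What should the structures alone lead one to look for? The forecaster reasoned that the trifluoromethyl group would make C2 the more electrophilic end of the chain. The forecaster reasoned that the methoxymethyl group would be a weak donor, and that it would push the larger share of the alkene's occupied orbital onto C6. The forecaster concluded that the strongest bonding interaction should therefore lie between C2 and C6. The forecaster argued that a meeting of C8 and C2 would put the two largest substituents side by side at the forming bond. The forecaster expected that the substituted carbon at nitrogen path would have the lower barrier. The forecaster reasoned that a mild donor and two chain ends of not very different size should set how wide the gap between the barriers would be.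

Unless something else is named, an energy here is an electronic energy at ωB97M-V/def2-TZVP on geometries from B3LYP-D3(BJ)/def2-SVP in the gas phase, and a barrier is counted from the separated molecules. The blind forecast that the substituted carbon at nitrogen path would have the lower barrier holds: the barrier in electronic energy above the separated molecules at ωB97M-V/def2-TZVP//B3LYP-D3(BJ)/def2-SVP in the gas phase on the substituted carbon at nitrogen path, 5.8 kcal/mol, is lower than that on the substituted carbon at carbon path, 7.2 kcal/mol. The size of the separation is next. The blind forecast of 2.5 kcal/mol for the gap by which the substituted carbon at nitrogen path would lie below the other, both barriers taken in electronic energy above the separated molecules at ωB97M-V/def2-TZVP//B3LYP-D3(BJ)/def2-SVP in the gas phase, came out 1.1 kcal/mol too large, which counts as a hit.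

How do the two paths stand beside each other? In the calculation, the barrier in electronic energy above the separated molecules at ωB97M-V/def2-TZVP//B3LYP-D3(BJ)/def2-SVP in the gas phase of the substituted carbon at carbon path lies 1.4 kcal/mol above that of the substituted carbon at nitrogen path. The substituted carbon at nitrogen path is favoured over the substituted carbon at carbon path, of the paths computed.

How far has each path gone at its transition state, and where do the forming bonds stand? By bond order is meant the Wiberg bond order in the IAO basis, by charge the IAO charge, at B3LYP-D3(BJ)/def2-SVP. The transition state is early in both paths. The path forming C2-C6 shows lengths of 2.28 Å for C2-C6 and 2.57 Å for N7-C8 at the transition state of the substituted carbon at nitrogen path. The path forming C2-C8 shows lengths of 2.37 Å for C2-C8 and 2.44 Å for N7-C6 at the transition state of the substituted carbon at carbon path.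

Where does the charge sit on the reacting atoms? The two paths are about the same in the charge on C2 and the charge on N7, all at the transition state. The alkene carbons come next. The path forming C2-C6 has -0.29 e on C6 at the transition state of the substituted carbon at nitrogen path and -0.14 e on C8. The path forming C2-C8 has -0.28 e on C6 at the transition state of the substituted carbon at carbon path and -0.15 e on C8.

What do the two rings come to once they are closed? The reaction energy in electronic energy between the separate, relaxed molecules of the two sides at ωB97M-V/def2-TZVP//B3LYP-D3(BJ)/def2-SVP in the gas phase on the substituted carbon at carbon path, -74.7 kcal/mol, is higher than that on the substituted carbon at nitrogen path, -76.8 kcal/mol.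

One last question: how do the two paths compare with the energies taken from the geometry calculation? The barrier in electronic energy above the separated molecules at B3LYP-D3(BJ)/def2-SVP in the gas phase on the substituted carbon at nitrogen path, 0.3 kcal/mol, is lower than that on the substituted carbon at carbon path, 2.0 kcal/mol.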